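`FC(F)(F)[C:4]([CH:3]=[C:6]=[O:5])=[O:9].CC[CH:10]=[O:1]`

One position varies in this series: the group on C4, which is trifluoromethyl, chloro, isopropoxy, phenoxy or methyl. The reaction is drawn for the trifluoromethyl group as `FC(F)(F)[C:4]([CH:3]=[C:6]=[O:5])=[O:9].CC[CH:10]=[O:1]>>CC[C@H:10]1[O:9][C:4](C(F)(F)F)=[CH:3][C:6](=[O:5])[O:1]1`. One partner is the molecule that carries the group, here `FC(F)(F)[C:4]([CH:3]=[C:6]=[O:5])=[O:9]`. The other is the aldehyde `CC[CH:10]=[O:1]`, the same in every member. In the varied molecule C4 holds the group, a double bond to O9 and a single bond to C3, while C6 is double-bonded to both C3 and O5. In the aldehyde C10 holds an ethyl group, a hydrogen and a double bond to O1. Two bonds form, O9-C10 and C6-O1, and no bond breaks as drawn. O9 and C6 are the two ends of a chain of four atoms, and O1 and C10 bridge those ends, so a ring closes. In the same step O9-C4 drops to a single bond, C4-C3 rises to a double bond, C3-C6 drops to a single bond, and C10-O1 drops to a single bond. The product, `CC[C@@H:10]1[O:1][C:6](=[O:5])[CH:3]=[C:4](C(F)(F)F)[O:9]1`, is a ring of six atoms. The group stays on C4, now a ring atom joined to O9 and C3.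

The other four varied molecules are `[O:5]=[C:6]=[CH:3][C:4](=[O:9])Cl`, `CC(C)O[C:4](=[O:9])[CH:3]=[C:6]=[O:5]`, `[O:5]=[C:6]=[CH:3][C:4](=[O:9])Oc1ccccc1` and `C[C:4](=[O:9])[CH:3]=[C:6]=[O:5]`. In all five the atom that links the group is bonded directly to C4, two bonds from O9 and from C3, and three bonds from C6. What separates the members as drawn is this linking atom. It is carbon in the trifluoromethyl and methyl members, where that carbon carries three fluorines or three hydrogens. It is oxygen in the isopropoxy and phenoxy members, where the oxygen carries a branched group of three carbons or a ring of six carbons. It is chlorine in the chloro member. The structures therefore fall into three groups by linking atom, with one ring size throughout. How high is the barrier for each group, and which other quantity changes from member to member along with it?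

Barriers are counted from the separated molecules; unless something else is named they are given in electronic energy, in the gas phase, at ωB97M-V/def2-TZVP//B3LYP-D3(BJ)/def2-SVP. In the calculation, the barrier in electronic energy above the separated molecules at ωB97M-V/def2-TZVP//B3LYP-D3(BJ)/def2-SVP in the gas phase for the trifluoromethyl member, 1.8 kcal/mol, and that for the chloro member, 2.6 kcal/mol, are about the same. For the two oxygen-linked groups, the barrier in electronic energy above the separated molecules at ωB97M-V/def2-TZVP//B3LYP-D3(BJ)/def2-SVP in the gas phase for the isopropoxy member, 4.5 kcal/mol, and that for the phenoxy member, 3.5 kcal/mol, are about the same. The remaining group comes in with a barrier for the methyl member of 2.8 kcal/mol in electronic energy above the separated molecules at ωB97M-V/def2-TZVP//B3LYP-D3(BJ)/def2-SVP in the gas phase. Overall, the computed values span a range of 2.7 kcal/mol between the lowest and the highest value of the barrier in electronic energy above the separated molecules at ωB97M-V/def2-TZVP//B3LYP-D3(BJ)/def2-SVP in the gas phase in the series.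

The next quantity is the energy of the whole change, from the two molecules to the ring. Ring closure comes with a reaction energy for the trifluoromethyl member of -32.0 kcal/mol in electronic energy between the separate, relaxed molecules of the two sides at ωB97M-V/def2-TZVP//B3LYP-D3(BJ)/def2-SVP in the gas phase. Next stands a reaction energy for the chloro member of -22.9 kcal/mol in electronic energy between the separate, relaxed molecules of the two sides at ωB97M-V/def2-TZVP//B3LYP-D3(BJ)/def2-SVP in the gas phase. The oxygen-linked groups begin with a reaction energy for the isopropoxy member of -20.1 kcal/mol in electronic energy between the separate, relaxed molecules of the two sides at ωB97M-V/def2-TZVP//B3LYP-D3(BJ)/def2-SVP in the gas phase. Beside it stands a reaction energy for the phenoxy member of -21.1 kcal/mol in electronic energy between the separate, relaxed molecules of the two sides at ωB97M-V/def2-TZVP//B3LYP-D3(BJ)/def2-SVP in the gas phase. Then comes a reaction energy for the methyl member of -32.9 kcal/mol in electronic energy between the separate, relaxed molecules of the two sides at ωB97M-V/def2-TZVP//B3LYP-D3(BJ)/def2-SVP in the gas phase. Does the reaction energy go along with the barrier here?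
Among the five members, in every pair that differs in both, the lower barrier in electronic energy above the separated molecules at ωB97M-V/def2-TZVP//B3LYP-D3(BJ)/def2-SVP in the gas phase goes with the lower reaction energy between the separate, relaxed molecules of the two sides.

The transition state comes next. By bond order is meant the Wiberg bond order in the IAO basis, at B3LYP-D3(BJ)/def2-SVP. The transition state is early in all five members. How long is the new bond O9-C10 at that point? In rising order of the length of O9-C10 at the transition state: the isopropoxy member, 2.19 Å, and the phenoxy member, 2.21 Å, and the chloro member, 2.22 Å, about the same; the methyl member, 2.32 Å; the trifluoromethyl member, 2.38 Å. How evenly do the two new bonds change? The calculation assigns a synchronicity of 0.52 at the transition state of the trifluoromethyl member, a synchronicity of 0.56 at the transition state of the chloro member and a synchronicity of 0.69 at the transition state of the isopropoxy member. Alongside stand a synchronicity of 0.64 at the transition state of the phenoxy member and a synchronicity of 0.74 at the transition state of the methyl member. Two members can be read bond against bond: at the transition state of the chloro member, O9-C10 is less advanced than C6-O1, and at the transition state of the phenoxy member, O9-C10 is less advanced than C6-O1.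

How far has the new bond C6-O1 come in each member? C6-O1 has covered 23% of the way to its product bond order at the transition state of the trifluoromethyl member, and C6-O1 has covered 39% of the way to its product bond order at the transition state of the chloro member. Among the oxygen-linked groups, C6-O1 has covered 33% of the way to its product bond order at the transition state of the isopropoxy member, and C6-O1 has covered 34% of the way to its product bond order at the transition state of the phenoxy member. For the remaining group, C6-O1 has covered 18% of the way to its product bond order at the transition state of the methyl member. Does the share of change in C6-O1 go along with the barrier here?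
Among the five members, in three of the four pairs that differ in both, the lower barrier in electronic energy above the separated molecules at ωB97M-V/def2-TZVP//B3LYP-D3(BJ)/def2-SVP in the gas phase goes with the smaller share of its change in bond order that C6-O1 has made at the transition state, in the other one with the larger.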